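`C/[N+:5]([CH2-:7])=[CH:6]/[C:3](C)=O.COC[N:9]=[CH2:8]`

Swap one group and keep everything else: the acetyl group on C6 of `[CH2-:7]/[N+:5](C)=[CH:6]\[C:3](C)=O` becomes the cyano group on C6 of `[CH2-]/[N+](C)=C\C#N`. The partner in both reactions is the imine `C=NCOC`, and the cyano reaction as drawn is `C/[N+:5]([CH2-:7])=[CH:6]/C#N.COC[N:9]=[CH2:8]>>COC[N:9]1[CH2:7][N:5](C)[C@H:6](C#N)[CH2:8]1`. The product `COC[N:9]1[CH2:8][C@@H:6](C#N)[N:5](C)[CH2:7]1` has a five-membered ring. Reading the drawing, two bonds form in the same step, C6-C8 and C7-N9, while C8-N9, drawn double in the imine, and N5-C6, drawn double in the dipole, each drop to a single bond. The changed group sits right on C6, an atom that gains a bond. C7, at the other end of the dipole, stands two bonds away from C6.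

That leaves a few plain questions for anyone planning this pair. What does the swap do to the barrier? Does the bond at the changed carbon respond, or the bond at the far end? Where does each reaction finish?

Here the level is ωB97M-V/def2-TZVP//B3LYP-D3(BJ)/def2-SVP in the gas phase, energies are told in electronic energy and a barrier is measured from the separated molecules, save where something else is named. Going from the acetyl member to the cyano member lowers the barrier in electronic energy above the separated molecules at ωB97M-V/def2-TZVP//B3LYP-D3(BJ)/def2-SVP in the gas phase by 2.4 kcal/mol, from 1.4 kcal/mol to -1.0 kcal/mol.

Now for the transition states themselves. Bond orders are Wiberg bond orders in the IAO basis and charges are IAO charges, at B3LYP-D3(BJ)/def2-SVP. The transition state is early in both members.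

The bond on the carbon that carries the group comes up next, and with it the two atoms it joins. The two members are about the same in the share of its change in bond order that C6-C8 has made, the charge on C6 and the charge on C8, all at the transition state.

Then the far end of the dipole, where C7 meets N9. The share of its change in bond order that C7-N9 has made at the transition state of the acetyl member, 41%, is larger than that at the transition state of the cyano member, 32%. How do the two new bonds stand against each other within each member? At the transition state of the acetyl member, C7-N9 is further along than C6-C8, and C7-N9 and C6-C8 are about equally far along at the transition state of the cyano member.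

What charge do the atoms of this far bond carry? The charge on N9 at the transition state of the acetyl member, -0.26 e, is more positive than that at the transition state of the cyano member, -0.30 e. On its partner atom, the acetyl member shows C7 with a charge of -0.10 e at the transition state of the acetyl member, and the cyano member shows C7 with a charge of -0.12 e at the transition state of the cyano member.

Now the finish of the step, with the ring closed. The reaction energy in electronic energy between the separate, relaxed molecules of the two sides at ωB97M-V/def2-TZVP//B3LYP-D3(BJ)/def2-SVP in the gas phase for the cyano member, -55.6 kcal/mol, is lower than that for the acetyl member, -49.0 kcal/mol.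

Back to the barrier for a closing look: the barrier in electronic energy above the separated molecules at B3LYP-D3(BJ)/def2-SVP in the gas phase for the cyano member, -3.9 kcal/mol, is lower than that for the acetyl member, -2.2 kcal/mol.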